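`Fc1cc(F)cc([C:9](=[O:2])[SiH3:8])c1`

One group changes between our two structures, the group on C9: a 3,5-difluorophenyl ring in one, an oxazol-2-yl ring in the other. The rest is shared, a silyl group and a carbonyl oxygen on that same carbon. On the board we have the 3,5-difluorophenyl member, `Fc1cc(F)cc([C:9](=[O:2])[SiH3:8])c1>>Fc1cc(F)cc([C:9][O:2][SiH3:8])c1`, and the oxazol-2-yl member, `c1coc([C:9](=[O:2])[SiH3:8])n1>>c1coc([C:9][O:2][SiH3:8])n1`. Let us read the drawing slowly. Si8-C9 breaks, Si8-O2 forms, and C9-O2 drops to a single bond. The silicon moves from carbon to oxygen, and the varied ring stays put. That ring sits directly on C9, an atom that loses a bond.

What does this one change do to the barrier? What happens to the two bonds at silicon? Does the charge on the reacting atoms respond, and where does the step end? We begin with the energy, and we fix our convention: barriers are counted from the reactant at its lowest located minimum; unless something else is named they are given in electronic energy, in the gas phase, at ωB97M-V/def2-TZVP//B3LYP-D3(BJ)/def2-SVP. Now the barrier itself: going from the oxazol-2-yl member to the 3,5-difluorophenyl member lowers the barrier in electronic energy above the reactant at its lowest located minimum at ωB97M-V/def2-TZVP//B3LYP-D3(BJ)/def2-SVP in the gas phase by 4.3 kcal/mol, from 33.5 kcal/mol to 29.2 kcal/mol.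

Next we go to the two saddle points, and we settle our terms for them: by bond order is meant the Wiberg bond order in the IAO basis, by charge the IAO charge, at B3LYP-D3(BJ)/def2-SVP. For the position along the path, the transition state is central in both members. The varied ring stands on C9. The bond to ask about now is Si8-C9. Here the calculation finds that Si8-C9 at the transition state of the 3,5-difluorophenyl member, 2.05 Å, is longer than that bond at the transition state of the oxazol-2-yl member, 2.01 Å. Turning to the forming bond, the optimised structures have an Si8-O2 distance of 1.86 Å at the transition state of the oxazol-2-yl member, beside an Si8-O2 distance of 1.83 Å at the transition state of the 3,5-difluorophenyl member.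

What about the oxygen that receives the silicon? The charge on O2 at the transition state of the 3,5-difluorophenyl member, -0.47 e, is more negative than that at the transition state of the oxazol-2-yl member, -0.44 e. For the remaining reacting atoms, the two members are about the same in the charge on Si8 and the charge on C9, all at the transition state.

And where does the step end, once the silicon has arrived on O2? The reaction energy in electronic energy between the separate, relaxed molecules of the two sides at ωB97M-V/def2-TZVP//B3LYP-D3(BJ)/def2-SVP in the gas phase for the 3,5-difluorophenyl member, 26.3 kcal/mol, is lower than that for the oxazol-2-yl member, 28.7 kcal/mol.

Last on the board goes the barrier at the level that produced the geometries: the barrier in electronic energy above the reactant at its lowest located minimum at B3LYP-D3(BJ)/def2-SVP in the gas phase for the 3,5-difluorophenyl member, 35.8 kcal/mol, is lower than that for the oxazol-2-yl member, 39.4 kcal/mol.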